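`O[C:5]#[C:2][CH:8]([NH2:7])[CH3:3]>>[H]/[O+]=[C-:5]\[C:2]([CH3:3])=[CH:8]/[NH2:7]` Among the carbon atoms of the hydroxy-substituted triple bond, the methyl group and the amine-bearing carbon, and the nitrogen of the amino group, whose charge changes most toward the negative on the way to the transition state?

As drawn, the reactant `O[C:5]#[C:2][CH:8]([NH2:7])[CH3:3]` is an alkyne with a hydroxy group at one end and, at the other, a carbon that holds an amino group and a methyl group. In the product `[H]/[O+]=[C-:5]\[C:2]([CH3:3])=[CH:8]/[NH2:7]` the methyl group sits on the neighbouring, formerly alkyne carbon. C3-C2 forms and C8-C3 breaks.

The IAO charges on the labelled atoms, at B3LYP-D3(BJ)/def2-SVP, in e, each at the reactant end of the path, at the transition state and at the product end: C5 0.12, -0.05, -0.10; C2 -0.15, -0.17, -0.15; C3 -0.39, -0.40, -0.41; C8 0.01, 0.08, 0.06; N7 -0.54, -0.45, -0.41. In the calculation, the largest shift toward negative charge among the labelled atoms on the way to the transition state is C5's: 0.17 e. C5 is the alkyne carbon that bears the hydroxy group, and in the product it is drawn with a formal negative charge beside a positively charged oxygen. It is bonded to C2 and thus sits next to the C3-C2 bond. Of the whole shift in charge on the labelled atoms the larger part lies before the transition state.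

Bond by bond, the Wiberg order (IAO basis, at B3LYP-D3(BJ)/def2-SVP) at the reactant end of the path, the transition state, the product end: C3-C2 0.01, 0.44, 1.01; C8-C3 0.99, 0.45, 0.00; C5-C2 2.69, 2.01, 1.29; C8-C2 1.03, 1.18, 1.47; C8-N7 1.01, 1.26, 1.36. A synchronicity of 1 would mean that the bonds that form or break (C3-C2 and C8-C3) have all gone through the same share of their change in bond order at the transition state; it is 0.88, and the bonds that only change their order are not counted in it. C3-C2 joins the methyl carbon to the alkyne carbon remote from the hydroxy group, and with C8 these atoms make up the three-membered ring of the transition state. For that stationary point the frequency analysis shows that the transition state has a single imaginary frequency of 651i cm-1; of the stretching of the two forming and breaking bonds in that mode C3-C2 makes up the largest share, 72%. For the migration of the methyl group the calculation gives a barrier in electronic energy above the minimum at the reactant end of the path at ωB97M-V/def2-TZVP//B3LYP-D3(BJ)/def2-SVP in the gas phase that comes to 63.5 kcal/mol.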